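How much does the barrier of this step differ when the same structures are taken to other levels of theory?

Let us begin with the drawings. One molecule is `[CH3:4][NH:5]N`: N5 carries H5 and an amino group, and its neighbour C4 is a methyl carbon that carries H4. The other molecule is `N/[CH:7]=[CH:3]/O`: C7 carries an amino group, C3 carries a hydroxyl group, and C7 and C3 share a double bond. Now look at the products, `[CH2:4]=[N:5]N` and `N[CH2:7][CH2:3]O`. H5 has gone from N5 to C7, and H4 has gone from C4 to C3. So two bonds form, H4-C3 and H5-C7, and two break, C4-H4 and N5-H5. C4-N5 rises to a double bond, and C3-C7 drops to a single bond. At the saddle point the reacting atoms H5, N5, C4, H4, C3 and C7 form a ring of six atoms.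

That saddle point and the minima on both sides were optimised at B3LYP-D3(BJ)/def2-SVP, and every other level here is a single point on those structures. What, then, is the barrier at each level, what is the reaction energy, and how large is the shift from the geometry's own level?

The level is B3LYP-D3(BJ)/def2-SVP in the gas phase and the energies are given in electronic energy, unless something else is named; a barrier is counted from the separated molecules. We start from the geometry's own level, with a barrier of 40.0 kcal/mol in electronic energy above the separated molecules at B3LYP-D3(BJ)/def2-SVP in the gas phase. The same level gives the step a reaction energy in electronic energy between the separate, relaxed molecules of the two sides at B3LYP-D3(BJ)/def2-SVP in the gas phase that comes to -10.7 kcal/mol.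

Next comes B3LYP/def2-SVP, which shares its basis set with the geometry's level. This single point yields a barrier of 45.7 kcal/mol in electronic energy above the separated molecules at B3LYP/def2-SVP//B3LYP-D3(BJ)/def2-SVP in the gas phase. For the two sides of the step we have a reaction energy in electronic energy between the separate, relaxed molecules of the two sides at B3LYP/def2-SVP//B3LYP-D3(BJ)/def2-SVP in the gas phase that comes to -10.4 kcal/mol. In electronic energy in the gas phase, the change from B3LYP-D3(BJ)/def2-SVP to B3LYP/def2-SVP//B3LYP-D3(BJ)/def2-SVP raises the barrier, counted from the separated molecules, by 5.7 kcal/mol.

The two remaining levels share a basis set with each other, so we take them one functional after the other. The calculation first arrives at a barrier of 50.4 kcal/mol in electronic energy above the separated molecules at M06-2X/def2-TZVP//B3LYP-D3(BJ)/def2-SVP in the gas phase. Beside it stands a reaction energy in electronic energy between the separate, relaxed molecules of the two sides at M06-2X/def2-TZVP//B3LYP-D3(BJ)/def2-SVP in the gas phase that comes to -9.6 kcal/mol. In electronic energy in the gas phase, the change from B3LYP-D3(BJ)/def2-SVP to M06-2X/def2-TZVP//B3LYP-D3(BJ)/def2-SVP raises the barrier, counted from the separated molecules, by 10.4 kcal/mol.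

That leaves one level, and its single point comes out with a barrier of 50.6 kcal/mol in electronic energy above the separated molecules at ωB97M-V/def2-TZVP//B3LYP-D3(BJ)/def2-SVP in the gas phase. For the step as a whole there is a reaction energy in electronic energy between the separate, relaxed molecules of the two sides at ωB97M-V/def2-TZVP//B3LYP-D3(BJ)/def2-SVP in the gas phase that comes to -10.0 kcal/mol. In electronic energy in the gas phase, the change from B3LYP-D3(BJ)/def2-SVP to ωB97M-V/def2-TZVP//B3LYP-D3(BJ)/def2-SVP raises the barrier, counted from the separated molecules, by 10.6 kcal/mol.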